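`C[C:1](=[O:2])[C-:3](C)[N+:5]#[C:9]c1ccc(F)cc1`

Both reactions share one frame: a carbanion carbon C3 carries a methyl group and an acetyl group, C3 is bonded to the cationic nitrogen N5, and N5 is triple-bonded to C9. The 4-fluorophenyl member runs as `C[C:1](=[O:2])[C-:3](C)[N+:5]#[C:9]c1ccc(F)cc1>>C[c:1]1[o:2][c:9](-c2ccc(F)cc2)[n:5][c:3]1C`, and the propyl member runs as `CCC[C:9]#[N+:5][C-:3](C)[C:1](C)=[O:2]>>CCC[c:9]1[n:5][c:3](C)[c:1](C)[o:2]1`. In each reactant, O2 is double-bonded to C1 and has no bond to C9. O2 and C9 are the two ends of a chain through C1, C3 and N5, so C9-O2 closes a ring. In the same step, C1-O2 drops to a single bond, N5-C9 drops to a double bond and C3-C1 rises to a double bond. Each product, as drawn, holds a five-membered ring with one oxygen and one nitrogen.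

The one change sits on C9, an atom that gains a bond in this step: the varied group stands directly on it. The aryl group joins C9 through a ring carbon, and the propyl group joins it through the end of a saturated chain of three carbons. Does this exchange alter the barrier, and by how much? Does the new bond stand at a different stage at the transition state? Where does each reaction end?

Energies are given in electronic energy at ωB97M-V/def2-TZVP//B3LYP-D3(BJ)/def2-SVP in the gas phase and a barrier is counted from the reactant at its lowest located minimum, unless something else is named. The calculation finds that going from the 4-fluorophenyl member to the propyl member lowers the barrier in electronic energy above the reactant at its lowest located minimum at ωB97M-V/def2-TZVP//B3LYP-D3(BJ)/def2-SVP in the gas phase by 2.3 kcal/mol, from 4.3 kcal/mol to 2.0 kcal/mol.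

The transition state of each member comes next, and the bond to ask about is the one that forms on the varied atom, C9-O2. By bond order is meant the Wiberg bond order in the IAO basis, at B3LYP-D3(BJ)/def2-SVP. How far has C9-O2 come at each saddle point? Set side by side, the share of its change in bond order that C9-O2 has made at the transition state of the 4-fluorophenyl member, 8%, and that at the transition state of the propyl member, 12%, are about the same. Placed on the path as a whole, the transition state is early in both members.

What remains is the end of the step, once the ring has closed. For the two products, the reaction energy in electronic energy between the reactant and the product, each at its lowest located minimum at ωB97M-V/def2-TZVP//B3LYP-D3(BJ)/def2-SVP in the gas phase for the 4-fluorophenyl member, -50.7 kcal/mol, and that for the propyl member, -50.7 kcal/mol, are about the same.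

The two barriers can also be set beside each other at the level of the geometries, where the barrier in electronic energy above the reactant at its lowest located minimum at B3LYP-D3(BJ)/def2-SVP in the gas phase for the 4-fluorophenyl member, 3.2 kcal/mol, and that for the propyl member, 3.1 kcal/mol, are about the same.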